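Let us begin with what sits on the reacting atoms in `CCC(=O)[N-:4][N+:3](C)=[CH2:1].CS[C:7]#[CH:9]>>CCC(=O)[N:4]1[N:3](C)[CH2:1][C:7](SC)=[CH:9]1`. The methylene end C1 is double-bonded to N3, which bears a methyl group and the positive charge. N4, bonded to N3, carries the negative charge and the propanoyl group. In the other partner the methylthio group sits on C7, and C9 is the terminal carbon of the triple bond. C1-C7 and N4-C9 are the new bonds, C1-N3 drops to a single bond, and C7-C9 goes from triple to double as drawn. The product contains a five-membered ring.

As drawn, from left to right, this step is a 1,3-dipolar cycloaddition of an azomethine imine to an alkyne.

What should we look for from the structures alone? The forecaster reasoned that the acyl group on N4 would spread out the negative charge and make the dipole less reactive. The forecaster judged that donation from the methylthio group would help only modestly. For the energy released, the forecaster reasoned that trading two pi bonds for two sigma bonds and closing a ring should give a strongly favourable step. It expected the loss of the dipole's delocalization to temper that release.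

To put a figure on the climb, we first fix a convention. Unless the sentence names something else, read every energy as electronic energy at ωB97M-V/def2-TZVP on geometries from B3LYP-D3(BJ)/def2-SVP in the gas phase and every barrier as measured from the separated molecules.

The climb comes out as a barrier that comes to 9.9 kcal/mol above the separated molecules, in electronic energy at ωB97M-V/def2-TZVP//B3LYP-D3(BJ)/def2-SVP in the gas phase. The blind forecast of 18.0 kcal/mol for the barrier in electronic energy above the separated molecules at ωB97M-V/def2-TZVP//B3LYP-D3(BJ)/def2-SVP in the gas phase was 8.1 kcal/mol too high.

Now let us walk through the kinds of energy. With zero-point energy we reach a barrier that comes to 10.9 kcal/mol above the separated molecules, in electronic energy with zero-point energy at ωB97M-V/def2-TZVP//B3LYP-D3(BJ)/def2-SVP in the gas phase. Enthalpy brings us to a barrier that comes to 10.6 kcal/mol above the separated molecules, in enthalpy at ωB97M-V/def2-TZVP//B3LYP-D3(BJ)/def2-SVP in the gas phase. Free energy gives a barrier that comes to 23.4 kcal/mol above the separated molecules, in free energy (harmonic, 1 atm) at ωB97M-V/def2-TZVP//B3LYP-D3(BJ)/def2-SVP in the gas phase.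

The treatment of low modes after Grimme gives each vibration an entropy between that of a harmonic oscillator and that of a free rotor, closer to the rotor the softer the vibration, while zero-point energy and enthalpy stay harmonic. With that treatment we write down a barrier that comes to 24.1 kcal/mol above the separated molecules, in free energy (low modes after Grimme, 1 atm) at ωB97M-V/def2-TZVP//B3LYP-D3(BJ)/def2-SVP in the gas phase.

Next we change the standard state, and the harmonic treatment shows a barrier that comes to 21.5 kcal/mol above the separated molecules, in free energy (harmonic, 1 M) at ωB97M-V/def2-TZVP//B3LYP-D3(BJ)/def2-SVP in the gas phase. The low-mode treatment, in that standard state, shows a barrier that comes to 22.2 kcal/mol above the separated molecules, in free energy (low modes after Grimme, 1 M) at ωB97M-V/def2-TZVP//B3LYP-D3(BJ)/def2-SVP in the gas phase.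

Where do we start the count? From the complex, the calculation has a barrier that comes to 10.5 kcal/mol above the complex of the two partners, in electronic energy at ωB97M-V/def2-TZVP//B3LYP-D3(BJ)/def2-SVP in the gas phase. The same starting point, with the low modes after Grimme, yields a barrier that comes to 12.7 kcal/mol above the complex of the two partners, in free energy (low modes after Grimme, 1 atm) at ωB97M-V/def2-TZVP//B3LYP-D3(BJ)/def2-SVP in the gas phase. Counted from the complex of the two partners the barrier in electronic energy at B3LYP-D3(BJ)/def2-SVP in the gas phase is 2.3 kcal/mol higher than counted from the separated molecules. The depth of the complex is no sharp number here: in a double-zeta basis close partners borrow each other's basis functions, and that lowers both the complex and the transition state by a few kcal/mol against the separated molecules.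

Where does the step lead? The path has a -61.2 kcal/mol reaction energy between the minima at the two ends of the path, in electronic energy at ωB97M-V/def2-TZVP//B3LYP-D3(BJ)/def2-SVP in the gas phase. The same path also has a -61.3 kcal/mol reaction energy between the minima at the two ends of the path, in electronic energy at B3LYP-D3(BJ)/def2-SVP in the gas phase. The relaxed molecules show a -64.9 kcal/mol reaction energy between the separate, relaxed molecules of the two sides, in electronic energy at ωB97M-V/def2-TZVP//B3LYP-D3(BJ)/def2-SVP in the gas phase. The blind forecast of -45.0 kcal/mol for the reaction energy in electronic energy between the separate, relaxed molecules of the two sides at ωB97M-V/def2-TZVP//B3LYP-D3(BJ)/def2-SVP in the gas phase was 19.9 kcal/mol too high.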